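`c1ccc([C:8]2=[N:6][C@H:5](C3CC3)[CH2:9]2)cc1>>c1ccc([C:8](/[N:6]=[CH:5]\C2CC2)=[CH2:9])cc1`

`CC(=O)O[C@H:5]1[CH2:9][C:8](c2ccccc2)=[N:6]1>>CC(=O)O/[CH:5]=[N:6]\[C:8](c1ccccc1)=[CH2:9]`

One class holds both reactions shown: taken from left to right as drawn, either one is a four-electron ring opening of a 1-azetine.

Single change between the two: the group on C5, a cyclopropyl ring in the cyclopropyl member, an acetoxy group in the acetoxy member. Left-hand side, both members: an azetine ring carrying a phenyl group. Going round that ring, the atoms are C5, N6, C8 and C9, with the phenyl group on C8 and a double bond between C8 and N6; C5 carries a hydrogen and the varied group, and C9 is a methylene. Right-hand side, both members: an open chain, with C9 as a methylene end, then C8, then N6, then C5 at the other end. Bonds, told once for both: C9-C5 is lost. C9-C8 rises to a double bond, N6-C5 rises to a double bond, and C8-N6 drops to a single bond. The varied group sits directly on C5 on each side, so on an atom whose bonds change: on the left C5 is a ring carbon, on the right the end carbon of the chain. In the acetoxy member an oxygen of the group is the atom bound to C5; in the cyclopropyl member it is a ring carbon.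

Lower means more negative or less positive, and a lower member is named only where the two differ by more than 1.0 kcal/mol; one definition serves both members: right-hand side less left-hand side, taken between the reactant and the product, each at its lowest located minimum; the reaction energies compared are electronic ones, for the gas phase; the same structures, those optimised at B3LYP-D3(BJ)/def2-SVP, are used at both levels. Taken at B3LYP/def2-SVP, the reaction energy is -3.3 kcal/mol in the cyclopropyl member's case and -4.8 kcal/mol in the acetoxy member's, so that the acetoxy member lies 1.5 kcal/mol lower. At B3LYP-D3(BJ)/def2-SVP the cyclopropyl member shows a reaction energy of -4.6 kcal/mol, the acetoxy member one of -5.5 kcal/mol: a difference of 0.9 kcal/mol, too close to call. The difference, the acetoxy member's reaction energy less the cyclopropyl member's, is itself a reaction energy: that of a formal exchange, the acetoxy member's reaction run forwards and the cyclopropyl member's run backwards. The shifts from B3LYP/def2-SVP to B3LYP-D3(BJ)/def2-SVP are -1.3 kcal/mol (the cyclopropyl member) and -0.7 kcal/mol (the acetoxy member); that takes the difference from -1.5 kcal/mol to -0.9 kcal/mol: a change of 0.6 kcal/mol. For this class the count runs over 399 pairs, which draw on 336 reactions: the median sizes are 1.0 kcal/mol for the shift of a reaction energy and 0.3 kcal/mol for the change of a difference; in eight pairs out of ten the change stays at 0.7 kcal/mol or less; of 312 pairs with a lower member at B3LYP/def2-SVP, that member is still the lower at B3LYP-D3(BJ)/def2-SVP in 297, the other one in 1, and the call is too close in 14; this pair is part of that count. For a pair of the class that was not counted, take the difference at B3LYP-D3(BJ)/def2-SVP to be its value at B3LYP/def2-SVP: within 0.7 kcal/mol of that value eight times out of ten; the ranking is kept in 297 of 312 ranked pairs; single reaction energies are shifted at least twice as much, 1.0 kcal/mol against 0.3 kcal/mol in the median; what is measured is the change of level, not the error of either level. This pair's own difference changes by 0.6 kcal/mol between the two settings, within the rule's 0.7 kcal/mol; and a ranking is possible at B3LYP/def2-SVP (the acetoxy member lower) but not at B3LYP-D3(BJ)/def2-SVP.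

How often such an estimate holds was counted on some computed cases of the class; for further cases it may hold less often.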